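Let us put the step on the board: `c1cccc(-c2cc(c3c(n2)n(CC)nc3)[C@]([O-:10])([NH+:6]2CCCC2)OCC(F)(F)F)c1.[O:7]=[c:5]1cccc[nH:2]1>>[OH:10][C@@](c1c2cnn(CC)c2nc(c1)-c1ccccc1)([N:6]1CCCC1)OCC(F)(F)F.c1c[c:5]([n:2]cc1)[OH:7]`. At first sight of these structures the forecaster pictured the pyridone as a shuttle between the two charged atoms of the substrate. As drawn, the step is a proton relay through 2-pyridone that turns a zwitterionic tetrahedral adduct into the neutral one.

We read the drawing slowly. One tetrahedral carbon bears O10, N6, a trifluoroethoxy group and a fused heteroaryl ring. O10 has a formal negative charge, and N6 has a formal positive charge and carries H6. In the pyridone, H2 sits on N2, and O7 is the carbonyl oxygen on C5. Two bonds form, O10-H2 and H6-O7, and two break, N6-H6 and N2-H2. In the products, the former H2 stands on O10 and the former H6 on O7, and the formal charges of the substrate are gone.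

What should follow from that picture? The forecaster argued that separated charges on atoms bound to the same carbon would be poorly stabilized in the gas phase. It reasoned that the substrate should be a high-lying, shallow species. It judged that the alkoxide at O10 would remain a strong base. The forecaster thought that the ammonium proton would be quite acidic. It concluded that the transition state should come very early, with almost no electronic cost.

And how should the two protons share the work? The alkoxide was thought to be the strongest driving partner, so H2 should move first. H2 should be largely on O10 at the saddle. H6 should stay mainly on N6 and only reach toward O7. The forecaster reasoned that O7 would gain basicity as the pyridone lost H2. That should leave H6-O7 only partly formed at the transition state.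

Now we turn to the calculation, and we fix its terms before any energy appears: barriers count from the minimum at the start of the path, as gas-phase free energy (Grimme's treatment of low modes, at 298 K and 1 atm); at the reactant end the molecules lie together as a single complex. Both geometries and energies were produced by OrbMol v2, a neural network potential.

How high is the climb for these two partners? The calculation finds a barrier of 1.3 kcal/mol. The blind guess of 2.0 kcal/mol for the barrier came out 0.7 kcal/mol too high. For the balance of the step we have a -2.1 kcal/mol reaction energy between the two end minima, where the products remain together as one complex. The barrier is counted from one conformer and arrangement of the partners, and a lower one is not ruled out.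

Next come the bonds to hydrogen, beginning with the two that break. They appear as N6-H6 at 1.04 Å at the path's reactant end and N2-H2 at 1.05 Å in the path's first minimum. Now we look at the same two bonds at the transition state. N6-H6 at the saddle, 1.10 Å, is shorter than N2-H2, 1.35 Å.

How far have the bonds changed there? Wiberg bond orders stem from GFN2-xTB. The breaking pair carries N6-H6 with a bond order of 0.69 in the transition state and N2-H2 with a bond order of 0.36. Within the pyridone we note O7-C5 with a bond order of 1.39.

The forming bond at O10 comes next, and the calculation places O10-H2 at 0.99 Å in the path's last minimum and O10-H2 at 1.15 Å at the saddle. The guess of 1.15 Å for O10-H2 proved right to the printed digit. The same bond shows O10-H2 with a bond order of 0.50.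

At O7 the other forming bond shows H6-O7 with a bond order of 0.21. Its lengths are H6-O7 at 1.01 Å at the product end of the path and H6-O7 at 1.47 Å at the transition state. The forecast of 1.40 Å for H6-O7 proved 0.07 Å too short. The potential mimics ωB97M-V/def2-TZVPD. The energy of the saddle point was lowered by three tenths of a kcal/mol, a shift fitted to DFT on steps of this kind.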